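Two ketenes, one partner. `CS[CH:4]=[C:8]=O` has a methylthio group on C4, and `C[CH:4]=[C:8]=O` has a methyl group on that same carbon. In one member the atom attached to C4 is sulfur, in the other it is carbon. C4 is doubly bonded to C8, and C8 holds the oxygen and no hydrogen. The partner in both reactions is `C1CO[CH:6]=[CH:3]C1`, a six-membered ring with one oxygen in it. Its double bond joins C6, which is bonded to the ring oxygen, to C3, which is bonded to a ring methylene.

The full reactions: `CS[CH:4]=[C:8]=O.C1CO[CH:6]=[CH:3]C1>>CS[C@@H:4]1[C:8](=O)[C@H:3]2CCCO[C@@H:6]12` for the methylthio member and `C[CH:4]=[C:8]=O.C1CO[CH:6]=[CH:3]C1>>C[C@@H:4]1[C:8](=O)[C@H:3]2CCCO[C@@H:6]12` for the methyl member. C4-C6 forms and C8-C3 forms. C4-C8 drops to a single bond, and C3-C6 drops to a single bond. A four-membered ketone ring results, fused to the six-membered ring. The drawn products have stereocentres at C4, C3 and C6.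

The varied group therefore stands directly on an atom that gains a bond, and C8 is the next atom along from it. Open questions: what does the exchange do to the barrier? How far has each new bond come at the transition state, and how evenly? What charge does C4 carry there? Where does the step end?

Barrier first. Unless something else is named, an energy here is an electronic energy at ωB97M-V/def2-TZVP on geometries from B3LYP-D3(BJ)/def2-SVP in the gas phase, and a barrier is counted from the separated molecules. Going from the methyl member to the methylthio member lowers the barrier in electronic energy above the separated molecules at ωB97M-V/def2-TZVP//B3LYP-D3(BJ)/def2-SVP in the gas phase by 4.1 kcal/mol, from 22.3 kcal/mol to 18.2 kcal/mol.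

Now the two transition states. Bond orders are Wiberg bond orders in the IAO basis and charges are IAO charges, at B3LYP-D3(BJ)/def2-SVP. The group sits on C4. The bond to ask about is C4-C6, then C8-C3. Which of the two new bonds has come further at each transition state? At the transition state of the methylthio member, C8-C3 is further along than C4-C6. For the methyl member, at the transition state of the methyl member, C8-C3 is further along than C4-C6.

How far have the two bonds come on average? The mean share of their change in bond order that the two forming bonds have made at the transition state of the methyl member, 43%, is larger than that at the transition state of the methylthio member, 35%. Placing each saddle point on its path, the transition state of the methylthio member is early, while the transition state of the methyl member is central. And how evenly do the two bonds change? The synchronicity at the transition state of the methylthio member, 0.32, is smaller than that at the transition state of the methyl member, 0.43.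

Back to C4, the carbon that carries the group. The charge on C4 at the transition state of the methyl member, -0.29 e, is more positive than that at the transition state of the methylthio member, -0.44 e. For the other three reacting carbons, the two members are about the same in the charge on C8, the charge on C3 and the charge on C6, all at the transition state.

Where does the step end for each member? The reaction energy in electronic energy between the separate, relaxed molecules of the two sides at ωB97M-V/def2-TZVP//B3LYP-D3(BJ)/def2-SVP in the gas phase for the methyl member, -25.5 kcal/mol, and that for the methylthio member, -24.5 kcal/mol, are about the same.

Last, the barrier again, from the method that gave the geometries: the barrier in electronic energy above the separated molecules at B3LYP-D3(BJ)/def2-SVP in the gas phase for the methyl member, 15.5 kcal/mol, is higher than that for the methylthio member, 11.6 kcal/mol.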